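`COC(=O)[C:4]1=[C:1](C(C)C)[O:9][C:2](=[O:6])[C:10]1=[O:3]`

A: Take the ring as drawn. It is a five-membered ring of four carbons and one oxygen. C4 carries the ester group and C1 carries the isopropyl group, and the ring's one carbon-carbon double bond joins C4 to C1.

B: And the other ring atoms?

A: O9 is the ring oxygen, bonded to C1 on one side and to C2 on the other. C2 is a carbonyl carbon with O6 on it. C10 is a second carbonyl carbon with O3 on it, and it stands between C2 and C4. The two carbonyl carbons are neighbours in the ring.

B: What is the reaction as drawn?

A: Drawn out in full, it is `COC(=O)[C:4]1=[C:1](C(C)C)[O:9][C:2](=[O:6])[C:10]1=[O:3]>>COC(=O)[C:4]([C:1](C(C)C)=[O:9])=[C:10]=[O:3].[C-:2]#[O+:6]`.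

B: So C2 leaves with O6 as carbon monoxide. What has to happen in the ring for that?

A: O9-C2 breaks. C2-C10 breaks in the same step. Those are the two ring bonds on C2, so the ring opens and the organic product is an open chain.

B: Where does O9 end up?

A: O9 stays on C1. O9-C1 rises to a double bond, so C1 becomes a ketone carbon that still carries the isopropyl group. C4-C1 drops to a single bond.

B: And at the other end of the chain?

A: C10-C4 rises to a double bond, so C4, C10 and O3 make up a ketene unit, and C4 keeps its ester group. C2-O6 rises to a triple bond, drawn with a formal minus on C2 and a formal plus on O6.

B: So one molecule gives two, no hydrogen moves, and every atom pair bonded in the products is already bonded in the reactant.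

A: No structure was relaxed in a solvent: each number there rests on single points at the gas-phase geometries and is set against the gas phase; energies are electronic, at B3LYP-D3(BJ)/def2-SVP, the barrier counted from the minimum at the reactant end of the path; 0.5 kcal/mol or less counts as about the same.

B: For the loss of carbon monoxide from the ring, the calculation finds a barrier of 28.5 kcal/mol in the gas phase.

A: In the conductor-like model acetonitrile raises the barrier by 3.9 kcal/mol and toluene raises it by 2.2 kcal/mol.

B: In SMD acetonitrile raises the barrier by 5.0 kcal/mol and toluene raises it by 3.1 kcal/mol.

A: The two continuum models part most for acetonitrile: SMD gives a barrier 1.1 kcal/mol higher than the conductor-like model.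

B: The charges are IAO charges.

A: The labelled atoms are the ring atoms C1, C2, C4, C10 and O9 and the carbonyl oxygens O3 and O6; O9-C2 and C2-C10 break, O9-C1 rises to a double bond, C10-C4 rises to a double bond, C2-O6 rises to a triple bond, and C4-C1 drops to a single bond.

B: The labelled atoms bear about as much charge, whatever its sign, at the transition state as at the reactant end of the path. Take 100 steps computed alike whose labelled atoms bear about as much charge, signs aside, at the transition state: acetonitrile in the conductor-like model lowers the barrier in 51 of them, leaves it about the same in 33 and raises it in 16; this step is among the 16 with the higher barrier; in SMD acetonitrile raises this step's barrier.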